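Notes on a pair of diazirines.

`c1ccc(CC[C:7]2([Cl:6])[N:1]=[N:4]2)cc1>>c1ccc(CC[C:7][Cl:6])cc1.[N:1]#[N:4]`

`FC(F)(F)OC[C:7]1([Cl:6])[N:1]=[N:4]1>>FC(F)(F)OC[C:7][Cl:6].[N:1]#[N:4]`

Taken from left to right as drawn, the one reaction is a loss of dinitrogen from a diazirine to a carbene and so is the other.

The single change between the two: the benzyl member has a benzyl group where the trifluoromethoxy member has a trifluoromethoxy group. Left-hand side, in both members: one molecule, built on a three-membered diazirine ring. The ring atoms are C7, N1 and N4, and C7 also carries Cl6 and a methylene carbon. Right-hand side, in both members: two separate molecules, the carbene and dinitrogen. The carbene centre is C7, bonded to Cl6 and the methylene carbon; the dinitrogen is N1 and N4 alone.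

Gone on the right-hand side: C7-N1 and C7-N4, so two bonds break and the ring is open. Between N1 and N4 the drawing has a double bond on the left and a triple bond on the right, and that triple bond is what the right-hand side has and the left-hand side has not.

Where the group sits: on none of C7, N1 and N4. It stands on the methylene carbon bonded to C7, so one carbon lies between the group and C7, on both sides of each reaction.

Two reaction energies within 1.0 kcal/mol of each other are too close to call; otherwise the more negative one is named as the lower; the same structures, those optimised in the gas phase, are used in both media; either member's reaction energy is a difference between the separate, relaxed molecules of the two sides: right-hand side less left-hand side; the level B3LYP-D3(BJ)/def2-SVP and electronic energy are common to the four reaction energies.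

In the gas phase, 14.2 kcal/mol is computed as the reaction energy of the benzyl member, 11.7 kcal/mol as that of the trifluoromethoxy member: a difference of 2.5 kcal/mol, and the trifluoromethoxy member lies lower.

In a conductor-like polarizable continuum model of toluene the reaction energy of the benzyl member is 13.6 kcal/mol and that of the trifluoromethoxy member 10.5 kcal/mol: the trifluoromethoxy member is lower in reaction energy by 3.1 kcal/mol.

On paper, the trifluoromethoxy member's reaction forwards and the benzyl member's backwards add up to an exchange, whose energy is the trifluoromethoxy member's reaction energy less the benzyl member's.

The benzyl member's reaction energy shifts by -0.6 kcal/mol between the gas phase and the conductor-like model of toluene; the trifluoromethoxy member's shifts by -1.2 kcal/mol; the difference was -2.5 kcal/mol and becomes -3.1 kcal/mol: a change of 0.6 kcal/mol.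

The count for this class covers 75 pairs built from 57 reactions: by size, reaction energies shift by 0.9 kcal/mol in the median and differences change by 0.1 kcal/mol; eight in ten differences change by no more than 0.3 kcal/mol; 55 pairs can be ranked in the gas phase, and in the conductor-like model of toluene the ranking is unchanged in 54, reversed in none and lost, as too close, in 1; that count includes this pair.

On a further pair from this class, the difference in the gas phase serves as the estimate in the conductor-like model of toluene, to within 0.3 kcal/mol eight times out of ten; in 54 of the 55 ranked pairs the lower member stays the same; single reaction energies are shifted at least twice as much, 0.9 kcal/mol against 0.1 kcal/mol in the median; the 0.3 kcal/mol reflects how the differences scatter, not how accurate the continuum model is.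

This pair's own difference changes by 0.6 kcal/mol between the two settings, outside the rule's 0.3 kcal/mol; the trifluoromethoxy member stays the lower member, in the gas phase and in the conductor-like model of toluene.

How often such an estimate holds was counted on some computed cases of the class; for further cases it may hold less often.

With the geometries unchanged, a better level, ωB97M-V/def2-TZVP, gives gas-phase reaction energies of +7.8 kcal/mol for the benzyl member and +5.5 kcal/mol for the trifluoromethoxy member.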